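I start from the bonds in `CC[N:6]=[N+:5]=[N-:4].COB(OC)/[CH:3]=[CH:9]/C>>CC[N:6]1[N:5]=[N:4][C@@H:3](B(OC)OC)[C@@H:9]1C`. N6-C9 forms, and N4-C3 forms. No bond is drawn as breaking. C9-C3 drops to a single bond, and N6-N5 drops to a single bond. That settles the connectivity, and I move on.

The step drawn here, read from left to right, is a 1,3-dipolar cycloaddition of an azide to an alkene.

Partner A is `CC[N:6]=[N+:5]=[N-:4]`, which bears N4, N5 and N6, and partner B is `C/[CH:9]=[CH:3]/B(OC)OC`, which bears C3 and C9.

Now the groups. N6 carries the ethyl group. C3 carries the boron with its two methoxy groups. C9 carries a methyl group. The product holds a five-membered ring, and I fix that picture before going on.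

Four things stay open. Which partner gives electrons? How long are the new contacts at the saddle point? How far has each bond come there? How high is the climb, and where does the step end?

I take the electrons first, and I go to the frontier orbitals. In the calculation, the gap from the HOMO of partner A to the LUMO of partner B at B3LYP-D3(BJ)/def2-SVP, 6.5 eV, is larger than the gap from the HOMO of partner B to the LUMO of partner A at B3LYP-D3(BJ)/def2-SVP, 6.1 eV. That is all I take from the orbitals.

Next, the saddle point. The optimised structure has a single imaginary frequency of 382i cm-1, and the path runs in one stage.

How long are the new contacts? N6-C9 at the transition state, 2.06 Å, is shorter than N4-C3, 2.26 Å. The finished ring carries N6-C9 measuring 1.47 Å at the product end of the path and N4-C3 measuring 1.50 Å.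

Now I need a measure of progress. Bond orders are Wiberg bond orders in the IAO basis and charges are IAO charges, at B3LYP-D3(BJ)/def2-SVP. The new contacts show N6-C9 with a bond order of 0.37 at the transition state and N4-C3 with a bond order of 0.32. The old framework shows N6-N5 with a bond order of 1.42, C9-C3 with a bond order of 1.48 and N5-N4 with a bond order of 2.10.

I put those orders on a scale from start to finish. N6-C9 stands at 38% of its change in bond order, and N4-C3 stands at 32% of its change in bond order. For the pair, the calculation has a synchronicity of 0.91 at the transition state.

Where between reactant and product does the saddle point lie? The two forming bonds have made 35% of their change in bond order on average at the transition state, and this is an early transition state.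

Only now do I turn to the height. Energies are given in free energy (low modes after Grimme, 1 M) at ωB97M-V/def2-TZVP//B3LYP-D3(BJ)/def2-SVP in the gas phase and a barrier is counted from the separated molecules, unless something else is named. The climb comes out as a barrier of 28.2 kcal/mol at ωB97M-V/def2-TZVP//B3LYP-D3(BJ)/def2-SVP in the gas phase, in free energy (low modes after Grimme, 1 M), above the separated molecules.

Where does the step end? With the ring closed, the computed result is a reaction energy of -13.6 kcal/mol at ωB97M-V/def2-TZVP//B3LYP-D3(BJ)/def2-SVP in the gas phase, in free energy (low modes after Grimme, 1 M), between the separate, relaxed molecules of the two sides.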